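A: The forecaster saw the structures and the bonds that change, along with the level and the medium. It saw no number of the calculation. The step as drawn is `C[C@@:8]1([CH:1]=O)[CH:9]=[CH:4][CH:7]=[C:5]1CC#N>>C[C:8]1=[CH:9][CH:4]=[CH:7][C@:5]1(CC#N)[CH:1]=O`. As drawn, from left to right, this step is a [1,5]-sigmatropic shift of an acyl group around a cyclopentadiene ring.

B: Read the drawing for me.

A: The reactant is built on a five-membered carbon ring. C8 carries the methyl group and the formyl group, whose carbon is C1, and C5 carries the cyanomethyl group. C1-C8 breaks and C1-C5 forms. The ring double bonds lie at C9-C4 and C5-C7 on the left, and at C8-C9 and C7-C4 on the right.

B: What did the forecaster make of the migrating group?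

A: The forecaster reasoned that a formyl group would migrate much more easily than an alkyl group. It thought the trigonal carbon C1 would use the low-lying empty orbital of the carbonyl to overlap with the diene termini. That should keep C1 from being a poorly stabilized radical-like fragment, and the electrons should spread over the ring and the carbonyl. It expected a barrier well below that of a methyl shift.

B: And the shape of the transition state?

A: The forecaster judged that the two ends would be close in energy, so the transition state should sit near the midpoint. The forecaster expected C1 to bridge C5 and C8. It reasoned that the reactant side would be slightly uphill to leave, so C1-C8 should be a little shorter than C1-C5, but this runs Hammond's postulate backwards: an uphill step points to a later transition state, with the breaking bond the longer of the two.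

B: Start the calculation with the breaking bond.

A: The optimised structures have C1-C8 at 1.55 Å at the reactant end of the path and C1-C8 at 1.86 Å at the transition state. The forecast of 2.10 Å for C1-C8 is 0.24 Å longer than the calculated value.

B: Now the forming bond.

A: The path ends with C1-C5 at 1.54 Å at the product end of the path, and the saddle point has C1-C5 at 1.87 Å at the transition state. The forecast of 2.20 Å for C1-C5 is 0.33 Å longer than the calculated value.

B: Set the two distances side by side.

A: C1-C5 at the transition state, 1.87 Å, and C1-C8, 1.86 Å, are about the same.

B: What about the bonding at that point?

A: By bond order is meant the Wiberg bond order in the IAO basis, by charge the IAO charge, at B3LYP-D3(BJ)/def2-SVP. The saddle point shows a bond order of 0.44 for C1-C5 at the transition state and a bond order of 0.45 for C1-C8. Around the ring stand a bond order of 1.28 for C8-C9 and a bond order of 1.43 for C7-C4. Beside them come a bond order of 1.29 for C5-C7 and a bond order of 1.44 for C4-C9.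

B: And the migrating carbon's charge?

A: C1 carries a charge of 0.26 e on C1 at the reactant end of the path and a charge of 0.26 e on C1 at the transition state.

B: How far have the two main bonds come?

A: C1-C5 has made 46% of its change in bond order, and C1-C8 has made 52% of its change in bond order. The two forming and breaking bonds have made 49% of their change in bond order on average. The blind forecast that the transition state would be central holds: this is a central transition state.

B: How does the path run?

A: Along the path the bonds change in one stage.

B: Then the energy.

A: Barriers are counted from the minimum at the reactant end of the path; unless something else is named they are given in free energy (harmonic, 1 M), in the gas phase, at ωB97M-V/def2-TZVP//B3LYP-D3(BJ)/def2-SVP. The step comes with a -2.4 kcal/mol reaction energy in free energy (harmonic, 1 M) between the minima at the two ends of the path at ωB97M-V/def2-TZVP//B3LYP-D3(BJ)/def2-SVP in the gas phase.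

B: How high is the climb?

A: The calculation gives a barrier in free energy (harmonic, 1 M) above the minimum at the reactant end of the path at ωB97M-V/def2-TZVP//B3LYP-D3(BJ)/def2-SVP in the gas phase that comes to 13.1 kcal/mol. The blind forecast of 22.0 kcal/mol for the barrier in free energy (harmonic, 1 M) above the minimum at the reactant end of the path at ωB97M-V/def2-TZVP//B3LYP-D3(BJ)/def2-SVP in the gas phase lies 8.9 kcal/mol over the calculated value.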